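Start with the groups around the atoms that react, and read them off the reaction as drawn: `c1ccc(C[C:1](=[O:5])[N-:4][N+:8]#[C:3]c2ccccc2)cc1>>c1ccc(C[c:1]2[o:5][c:3](-c3ccccc3)[n:8][n:4]2)cc1`. As drawn, from left to right, this step is a ring closure of an N-acyl nitrile imine to a 1,3,4-oxadiazole.

What do you see on the left? C1 is a carbonyl carbon: it carries O5 through a double bond, a benzyl group through its methylene carbon, and N4. N4 has a formal minus charge and two neighbours, C1 and N8. N8 has a formal plus charge and a triple bond to C3, and C3 carries a phenyl ring directly. The molecule as a whole is neutral, then, with its two opposite formal charges on adjacent nitrogens.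

Now trace the reacting atoms in order: O5, C1, N4, N8, C3. You have an open chain of five atoms, with O5 at one end and C3 at the other. Which bond has to form? Join the two ends: C3-O5 is the new bond, the one bond that forms in this step, and no bond breaks. What becomes of the bonds along the chain? C1-O5 drops to a single bond. N4-C1 rises to a double bond. C3-N8 drops to a double bond.

And what is new on the right? You now have a five-membered ring in which O5 is bonded to both carbons and the two nitrogens, bonded to each other, carry no formal charge. The benzyl group on C1 and the phenyl ring on C3 are now substituents on that ring.

The geometries come from B3LYP-D3(BJ)/def2-SVP; the barriers, electronic energies in the gas phase, count from the reactant at its lowest located minimum. At B3LYP-D3(BJ)/def2-SVP this step's barrier is 6.3 kcal/mol, at ωB97M-V/def2-TZVP 4.8 kcal/mol: a move by -1.5 kcal/mol. The class's own record, 49 steps computed alike: a median move of -1.4 kcal/mol, eight of ten from -2.2 kcal/mol to -1.3 kcal/mol: this step lies inside that span. In eight of ten or more of these steps the class's median, added to the barrier at B3LYP-D3(BJ)/def2-SVP, gave the barrier at ωB97M-V/def2-TZVP to within 0.8 kcal/mol: on a next step of the class computed alike allow for that much. For this step too the sum came within the allowance: 4.9 kcal/mol, 0.1 kcal/mol from its barrier at ωB97M-V/def2-TZVP; without the median added the miss is 1.5 kcal/mol; this step is one of the 49 steps counted.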